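`CC(=O)[C:8]1=[CH:4][C@H:9]([Si:1](C)(C)C)[CH:3]=[CH:6]1`

Si1-C3 has to form and Si1-C9 has to break in `CC(=O)[C:8]1=[CH:4][C@H:9]([Si:1](C)(C)C)[CH:3]=[CH:6]1>>CC(=O)[C:8]1=[CH:6][C@@H:3]([Si:1](C)(C)C)[CH:9]=[CH:4]1`. The step drawn here, read from left to right, is a [1,5]-sigmatropic shift of a silyl group around a cyclopentadiene ring. The ring of the reactant has five carbon atoms. The silyl group and a hydrogen stand on C9, and the acetyl group stands on C8 at both ends of the step. C3 is a ring neighbour of C9, so the silicon moves between two adjacent ring atoms. The double bonds have to move as well: C8-C4 and C3-C6 drop to a single bond, while C9-C4 and C6-C8 rise to a double bond.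

What has to be known about this motion? How high does the saddle point stand, and is that height one number or several? Which kind of energy is being quoted, and what does each added term do to it? Where does the path end?

An answer needs a convention. The level is ωB97M-V/def2-TZVP//B3LYP-D3(BJ)/def2-SVP in the gas phase and the energies are given in electronic energy, unless something else is named; a barrier is counted from the reactant at its lowest located minimum. For the saddle point between the two structures, the calculation gives a barrier in electronic energy above the reactant at its lowest located minimum at ωB97M-V/def2-TZVP//B3LYP-D3(BJ)/def2-SVP in the gas phase that comes to 13.1 kcal/mol.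

A sceptic asks next what the vibrations do to this figure. Counting zero-point energy, the step has a barrier in electronic energy with zero-point energy above the reactant at its lowest located minimum at ωB97M-V/def2-TZVP//B3LYP-D3(BJ)/def2-SVP in the gas phase that comes to 13.2 kcal/mol. Does enthalpy leave the figure where it stands? Enthalpy brings a barrier in enthalpy above the reactant at its lowest located minimum at ωB97M-V/def2-TZVP//B3LYP-D3(BJ)/def2-SVP in the gas phase that comes to 12.6 kcal/mol. Set beside the bare figure, going from electronic energy to enthalpy at B3LYP-D3(BJ)/def2-SVP in the gas phase moves the barrier, counted from the reactant at its lowest located minimum, by 0.5 kcal/mol, which counts as about the same.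

Free energy is the next kind to ask for. Its harmonic form gives a barrier in free energy (harmonic, 1 atm) above the reactant at its lowest located minimum at ωB97M-V/def2-TZVP//B3LYP-D3(BJ)/def2-SVP in the gas phase that comes to 14.3 kcal/mol. Seen as a shift, going from electronic energy to free energy (harmonic, 1 atm) at B3LYP-D3(BJ)/def2-SVP in the gas phase raises the barrier, counted from the reactant at its lowest located minimum, by 1.2 kcal/mol. How much hangs on the treatment of the low modes? Handled after Grimme, they give a barrier in free energy (low modes after Grimme, 1 atm) above the reactant at its lowest located minimum at ωB97M-V/def2-TZVP//B3LYP-D3(BJ)/def2-SVP in the gas phase that comes to 14.1 kcal/mol.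

One choice remains open. For a dissolved species, the standard state of a free energy is a reference concentration, counted per litre, in place of the reference pressure used for a gas. What does that choice do to this step? The harmonic treatment now stands at a barrier in free energy (harmonic, 1 M) above the reactant at its lowest located minimum at ωB97M-V/def2-TZVP//B3LYP-D3(BJ)/def2-SVP in the gas phase that comes to 14.3 kcal/mol. The treatment of the low modes after Grimme stands at a barrier in free energy (low modes after Grimme, 1 M) above the reactant at its lowest located minimum at ωB97M-V/def2-TZVP//B3LYP-D3(BJ)/def2-SVP in the gas phase that comes to 14.1 kcal/mol.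

Where does the step lead? The step closes on a reaction energy in electronic energy between the minima at the two ends of the path at ωB97M-V/def2-TZVP//B3LYP-D3(BJ)/def2-SVP in the gas phase that comes to 0.7 kcal/mol. It also carries a reaction energy in electronic energy between the minima at the two ends of the path at B3LYP-D3(BJ)/def2-SVP in the gas phase that comes to 0.6 kcal/mol.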